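Let us look at what is drawn on the board. We have `[CH2:3]=[N+:4](C)[N-:1]C(C)=O` meeting two alkynes. An acetyl group sits on N1, while N4 carries a methyl group and the methylene carbon C3. N1 and C3 are the two atoms of this partner that gain new bonds. One alkyne is `C[C:9]#[C:2]OC`, with a methoxy group on C2, and the other is `C[C:9]#[C:2]C(F)(F)F`, with a trifluoromethyl group on C2. Both carry a methyl group on C9. We call them the methoxy member and the trifluoromethyl member. That group on C2 is the one change, and it stands directly on an atom that gains a bond: C3-C2 forms at this carbon, and N1-C9 forms at its neighbour.

What would one expect from these structures alone? The forecaster reasoned that the acetyl group would damp N1 and pull down the frontier orbitals of this partner. It expected N1 to seek the more electron-poor carbon of an alkyne and C3 the more electron-rich one. It expected C9 to be the site a nucleophile would prefer on the trifluoromethyl alkyne. The low-lying orbital of that alkyne should sit close to the occupied orbital of the other partner. With the methoxy group on C2, the forecaster expected a mismatch. It reasoned that the methoxy group would push electron density onto C9 and that N1 would then land on an enriched carbon. It also expected the methoxy group to raise the orbital energies of that alkyne, which it mistakenly thought would hurt a partner already inclined to accept electrons; a higher occupied orbital on the alkyne in fact helps such a partner. The forecaster concluded that the trifluoromethyl member would have the lower barrier, and it put a figure on the gap.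

Unless something else is named, an energy here is an electronic energy at ωB97M-V/def2-TZVP on geometries from B3LYP-D3(BJ)/def2-SVP in the gas phase, and a barrier is counted from the complex of the two partners. The blind forecast that the trifluoromethyl member would have the lower barrier holds: the barrier in electronic energy above the complex of the two partners at ωB97M-V/def2-TZVP//B3LYP-D3(BJ)/def2-SVP in the gas phase for the methoxy member, 16.0 kcal/mol, is higher than that for the trifluoromethyl member, 12.4 kcal/mol. On the size of the gap, the blind forecast of 5.0 kcal/mol for the gap by which the trifluoromethyl member would lie below the other, both barriers taken in electronic energy above the complex of the two partners at ωB97M-V/def2-TZVP//B3LYP-D3(BJ)/def2-SVP in the gas phase, came out 1.4 kcal/mol too large, which counts as a hit. Set side by side, the barrier in electronic energy above the complex of the two partners at ωB97M-V/def2-TZVP//B3LYP-D3(BJ)/def2-SVP in the gas phase of the methoxy member lies 3.6 kcal/mol above that of the trifluoromethyl member.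

Now we go to the transition states. The group sits on C2, and the new bond at that carbon is C3-C2. C3-C2 at the transition state of the methoxy member, 2.13 Å, is shorter than that bond at the transition state of the trifluoromethyl member, 2.22 Å. At the neighbouring carbon we come to the other new bond: N1-C9 at the transition state of the trifluoromethyl member, 2.41 Å, is shorter than that bond at the transition state of the methoxy member, 2.55 Å. To see how far the bonds have come, we need one convention: bond orders are Wiberg bond orders in the IAO basis, at B3LYP-D3(BJ)/def2-SVP. The mean share of their change in bond order that the two forming bonds have made at the transition state of the trifluoromethyl member, 24%, and that at the transition state of the methoxy member, 25%, are about the same. The transition state is early in both members. As for how evenly the two forming bonds run, the synchronicity at the transition state of the trifluoromethyl member, 0.82, is larger than that at the transition state of the methoxy member, 0.71. Where the step ends, the reaction energy in electronic energy between the minima at the two ends of the path at ωB97M-V/def2-TZVP//B3LYP-D3(BJ)/def2-SVP in the gas phase for the trifluoromethyl member, -59.0 kcal/mol, and that for the methoxy member, -59.5 kcal/mol, are about the same.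

Does the C3-C2 distance at the transition state go along with the barrier in this pair?

In this pair the lower barrier in electronic energy above the complex of the two partners at ωB97M-V/def2-TZVP//B3LYP-D3(BJ)/def2-SVP in the gas phase goes with the longer C3-C2 distance at the transition state.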